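Let us begin with the groups that sit on or next to the reacting atoms, and for that you need the structures in front of you: `C[C:7]#[N+:1][S-:3].C[C:4](c1cccnc1)=[CH2:8]>>C[C:7]1=[N:1][S:3][CH2:8][C@@:4]1(C)c1cccnc1`. The step drawn here, read from left to right, is a 1,3-dipolar cycloaddition of a nitrile sulfide to an alkene.

What does the nitrile sulfide, `C[C:7]#[N+:1][S-:3]`, carry? It is a chain of three reacting atoms, C7, N1 and S3, with a methyl group on C7 as its one substituent. C7 and N1 are joined by a triple bond. N1 carries a formal positive charge, and S3, at the other end of the chain, carries a formal negative charge and bears nothing further.

Now the alkene, `[CH2:8]=[C:4](C)c1cccnc1`. Its two reacting atoms are C4 and C8, joined by a double bond, and as drawn they differ. C8 is a methylene end, with two hydrogens and no other group. C4 carries two substituents: a methyl group and a pyridine ring, attached through the ring carbon meta to the ring nitrogen. The pyridine ring is drawn the same on both sides of the reaction.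

Which atom of the chain meets which atom of the alkene? Read the labels: C7 bonds to C4, and S3 bonds to C8. The carbon end of the chain therefore lands on the carbon with the two substituents, and the sulfur end on the methylene end. Two bonds form, C7-C4 and S3-C8. And what becomes of the multiple bonds? C4-C8 drops to a single bond, and C7-N1, a triple bond in the nitrile sulfide, is a double bond in the product.

What is new in the product, `C[C:7]1=[N:1][S:3][CH2:8][C@@:4]1(C)c1cccnc1`? It has a five-membered ring of C7, N1, S3, C8 and C4, and it carries no formal charges. C4 now bears four carbon neighbours and is a stereocentre as drawn.

Counted from the separated molecules; in this class two molecules meet at the saddle point; all at B3LYP-D3(BJ)/def2-SVP, geometries and harmonic frequencies too, as ideal gases at 298.15 K and 1 atm each. From electronic to Gibbs free energy a barrier adds three changes: zero-point energy, thermal enthalpy, and entropy times minus the temperature. 4.1 kcal/mol in electronic energy, 17.6 kcal/mol in free energy: a correction of +13.5 kcal/mol. Two molecules become one unit at the saddle point, so free motion turns into vibration: the entropy term alone comes to +12.9 kcal/mol. Over 491 counted reactions of the class: a median of +13.3 kcal/mol, +12.2 kcal/mol to +14.8 kcal/mol for four in five; here it lies inside that range. A margin of 1.5 kcal/mol around the electronic barrier plus 13.3 kcal/mol took in at least four in five of these reactions: keep it for a further reaction. Here: 4.1 kcal/mol plus 13.3 kcal/mol makes 17.4 kcal/mol, against 17.6 kcal/mol computed: 0.2 kcal/mol apart, inside the margin.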